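The ring of atoms where the bonds change, in `[CH:5]#[N+:3][NH-:8].CC(C)C[CH:4]=[CH2:2]>>CC(C)C[C@H:4]1[NH:8][N:3]=[CH:5][CH2:2]1`, has five members at the saddle point: C5, N3, N8, C4 and C2. As drawn, from left to right, this step is a 1,3-dipolar cycloaddition of a nitrile imine to an alkene.

One molecule, `[CH:5]#[N+:3][NH-:8]`, is a chain of three heavy atoms with hydrogens as its sole substituents. C5 carries one hydrogen and is triple-bonded to N3, and N3 is single-bonded to N8, which also carries one hydrogen. N3 has the formal positive charge and N8 the formal negative charge, so the two charges sit on neighbouring atoms and the molecule is neutral overall. N3 carries no hydrogen on either side of the arrow, and its bonds run to C5 and N8 alone.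

The other molecule, `[CH2:2]=[CH:4]CC(C)C`, is a terminal alkene. C2 is its methylene end, with two hydrogens. C4 carries one hydrogen and an isobutyl group, and the atoms of that group take no part in the bond changes as drawn.

Two bonds form in this step, C5-C2 and N8-C4. The pairing as drawn puts C5 on the methylene end and N8 on the alkene carbon with the isobutyl group. C2-C4 drops to a single bond. C5-N3 goes from the triple bond of the drawn reactant to a double bond. N3-N8 is drawn single on both sides of the arrow.

New in `CC(C)C[C@@H:4]1[CH2:2][CH:5]=[N:3][NH:8]1` is a ring of five atoms, and the formal charges are gone. N8 and C5 each keep their hydrogen, and C2 keeps both of its. C4 keeps its hydrogen and the isobutyl group and is now a stereocentre, drawn as a single configuration.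

In this class two molecules meet at the saddle point; level, geometries and harmonic frequencies: B3LYP-D3(BJ)/def2-SVP; ideal gases, 298.15 K, 1 atm each; barriers count from the separated molecules. A Gibbs free energy of activation adds to the electronic barrier the changes in zero-point energy, thermal enthalpy and, times minus the temperature, entropy. In electronic energy 4.8 kcal/mol, in free energy 17.5 kcal/mol: this reaction's correction comes to +12.7 kcal/mol. By itself the entropy term is +11.9 kcal/mol: two molecules that moved freely are one unit at the saddle point, and that motion is now vibration. Four in five of 176 counted reactions of the class show a correction from +12.5 kcal/mol to +14.3 kcal/mol, median +13.2 kcal/mol; here it lies inside that range. What to try on a further reaction of the class: add 13.2 kcal/mol, allow a margin of 1.1 kcal/mol; at least four cases in five stayed inside that. Here: 4.8 kcal/mol plus 13.2 kcal/mol makes 18.0 kcal/mol, against 17.5 kcal/mol computed: 0.5 kcal/mol apart, inside the margin.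

How often such an estimate holds was counted on some computed cases of the class; for further cases it may hold less often.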